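`COC(=O)[c:2]1nc[cH:6][n:1][n:3]1.COB(OC)[C:8]#[CH:9]`

What does this step do to each atom of the two molecules, and which groups stand at the atoms that react?

The ester group sits on C2 and a boron atom with two methoxy groups sits on C8 in the reaction as drawn: `COC(=O)[c:2]1nc[cH:6][n:1][n:3]1.COB(OC)[C:8]#[CH:9]>>COB(OC)[c:8]1[c:2](C(=O)OC)nc[cH:6][cH:9]1.[N:1]#[N:3]`. The step drawn here, read from left to right, is a Diels-Alder reaction of a triazine or pyridazine with an alkyne in which dinitrogen leaves in the same kinetic step. From the saddle point the path followed at this level leads down to the aromatic ring and dinitrogen and passes the bicyclic adduct's geometry without stopping at a minimum.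

Take the left-hand molecule, `COC(=O)[c:2]1nc[cH:6][n:1][n:3]1`. Its six-membered ring contains three nitrogen atoms and three carbon atoms. N1 and N3 are neighbours. C2 stands between N3 and the third nitrogen, which carries no label, and the ester on C2 is a methyl ester. C6 carries one hydrogen and is bonded to N1 and to an unlabelled ring carbon with a hydrogen of its own. C2 and C6 are separated by two ring atoms on either path round the ring. The other molecule, `[CH:9]#[C:8]B(OC)OC`, is an alkyne with a triple bond between C8 and C9; C9 carries one hydrogen.

Between the two molecules, C2-C8 forms and C6-C9 forms. Inside the ring, C2-N3 breaks and N1-C6 breaks. The C8-C9 triple bond becomes an aromatic ring bond, and N1 and N3 end up in dinitrogen, `N#N`, with a triple bond between them. The other product, `COB(OC)[c:8]1[cH:9][cH:6]cn[c:2]1C(=O)OC`, has a six-membered ring with one nitrogen atom, and in that ring the boron-bearing C8 is the neighbour of the ester-bearing C2.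

A barrier is counted from the separated molecules; one level serves throughout, B3LYP-D3(BJ)/def2-SVP, and the energies are electronic; the structures are the gas-phase ones throughout, and a solvent model is laid on them in single-point calculations. This step's barrier is 13.9 kcal/mol in a conductor-like polarizable continuum model of acetonitrile and 13.8 kcal/mol in the SMD (solvation model based on density) continuum model of acetonitrile; that makes a shift of -0.1 kcal/mol. Taking the 208 counted steps of the class together, the median of the shifts is +0.9 kcal/mol, and +0.4 kcal/mol to +1.4 kcal/mol is the span of eight in ten; this step is one of the counted; it lies below that span. If a further step of this class is in question, to get the barrier in the SMD model of acetonitrile, add 0.9 kcal/mol to the one in the conductor-like model of acetonitrile, plus or minus 0.5 kcal/mol, the farthest that the span runs from its median; the margin is as wide as the shift scatters in the class and says nothing of a model's accuracy; the margin of this class is larger than half of its median shift (0.5 kcal/mol against 0.9 kcal/mol): in eight of ten counted steps the barrier shifts the same way, by +0.4 kcal/mol at one end and +1.4 kcal/mol at the other. With this step's own numbers the rule reads 13.9 kcal/mol plus 0.9 kcal/mol, or 14.8 kcal/mol, while the SMD model of acetonitrile gives 13.8 kcal/mol; the gap, 1.0 kcal/mol, lies outside the margin; without the 0.9 kcal/mol of the rule the gap is 0.1 kcal/mol, the smaller of the two: here the 0.9 kcal/mol takes the estimate further off.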